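Start with the bonds to be made and broken, read off the atom labels of this reaction: `CC(=O)c1cn[c:9]([N:5]=[N+:3]=[N-:1])[n:7]c1>>CC(=O)c1cn[c:9]2[n:5][n:3][n:1][n:7]2c1`. As drawn, from left to right, this step is an azide-tetrazole ring closure. Which bond is new? N7-N1 forms, and it is the one new connection in the step. Which bond breaks outright? None does: every pair of atoms joined in the reactant is still joined in the product. What happens to the others, then? C9-N5 gains double-bond character: it is drawn single in the reactant and ends up as a bond of the new ring. N3-N1, drawn double in the azide, gives up bond order.

Now look at the molecules themselves. The reactant is a pyrimidine ring with an azide group on C9. Walk out along that chain of three nitrogens: N5 is bonded to C9, N3 is the central nitrogen with the formal plus charge, and N1 is the terminal nitrogen with the formal minus charge. What sits next to C9? Two ring nitrogens, N7 on one side and an unlabelled one on the other, and C9 carries no hydrogen. Which of the two ring nitrogens takes part? As drawn, N7 does; the other keeps its two ring neighbours.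

What else does the ring bear? An acetyl group, on the ring carbon opposite C9. A ring carbon with a hydrogen stands between that carbon and N7, and another stands between it and the unlabelled nitrogen. N1 carries no substituent, and neither does N7 in the reactant.

And the product? C9, N5, N3, N1 and N7 now make up a five-membered ring, fused to the six-membered ring, and the two rings share C9 and N7. N7 has three neighbours there: C9, N1 and a ring carbon. The formal charges of the azide are gone as drawn, and the acetyl group stands where it stood. You have one molecule going in and one coming out, with the same atoms on both sides.

Counted from the minimum at the reactant end of the path, the energies are electronic, at B3LYP-D3(BJ)/def2-SVP in the gas phase; how far a bond has come is measured by the share made of its change in Wiberg bond order from end to end of the path. This step's barrier is 24.6 kcal/mol and its reaction energy +7.0 kcal/mol. The saddle point has N7-N1 at 1.94 Å (bond order 0.47). The 382 steps of its class, computed alike, have a median of 36% for how far the forming bond has come at the saddle point, and eight of ten lie between 23% and 39%; here it is 39%: this step lies at the upper edge of that span, within a point of its end. Of these steps the half with a reaction energy of +0.9 kcal/mol or under has its saddle points at a median of 25%, the other half at 38%: in this class the bonds have come less far at the saddle points of the steps with the lower reaction energies; this step is of the half with the higher reaction energies. Beside two other classes computed alike, from the most downhill on, each with its median reaction energy and the median of how far the bonds have come at its saddle points: 145 steps of the kind a 1,3-dipolar cycloaddition of an azide to an alkyne: -66.6 kcal/mol, 22%; 54 steps of the kind a ring closure of an alpha-diazoimine to a 1,2,3-triazole: -22.4 kcal/mol, 20%; this step's own class, 382 steps: +0.9 kcal/mol, 36%. In this step's class the bonds have come within 13 points of the class's median in eight of ten or more of the steps: so much to allow for on a next step of the class; less far the lower that next step's reaction energy. At the more reliable ωB97M-V/def2-TZVP the median reaction energy for this step's class would be about -5 kcal/mol in place of +0.9 kcal/mol, so over half of the steps counted for it are downhill, not uphill.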